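Which groups sit on the reacting atoms? The step as drawn is `CC(=O)O[C@@H:7]1[C:9](=O)[CH:2]=[C:1]1Cl>>CC(=O)O/[CH:7]=[C:1](/Cl)[CH:2]=[C:9]=O`. C7 carries the ester oxygen and one hydrogen, C1 carries the chlorine, C9 carries the carbonyl oxygen, and C2 carries one hydrogen. The reactant is a four-membered ring with one ketone-type carbonyl and one ring double bond.

Which bonds change? The step drawn here, read from left to right, is an electrocyclic ring opening of a cyclobutenone to a vinylketene. C9-C7 breaks. C1-C7 rises to a double bond, C9-C2 rises to a double bond, and C2-C1 drops to a single bond. In the product, C9 is the central carbon of the ketene. The chlorine stays on C1 and the ester oxygen stays on C7.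

How high should the climb be? The forecaster reasoned that the lone pairs of the ester oxygen would mix into the breaking bond. It mistakenly expected that oxygen to rotate outward; the drawn product has it cis to C2, so in this step it rotates inward. On that mistaken premise, the lone-pair effect should make the barrier smaller than the one of the unsubstituted ring. The chlorine on C1 was thought to perturb the saddle point only weakly.

Where should the step end? The forecaster reasoned that opening the ring would release energy. It argued that a ketene should be less stable than the carbonyl of the ring. The forecaster expected conjugation in the open form to push the balance toward neutrality. The forecaster concluded that the reaction energy should lie close to zero and slightly uphill.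

How high is the barrier in the calculation? The count needs its terms: barriers are counted from the reactant at its lowest located minimum; unless something else is named they are given in electronic energy, in the gas phase, at ωB97M-V/def2-TZVP//B3LYP-D3(BJ)/def2-SVP. The ring opening has a 34.4 kcal/mol barrier in electronic energy above the reactant at its lowest located minimum at ωB97M-V/def2-TZVP//B3LYP-D3(BJ)/def2-SVP in the gas phase. Concerning the barrier, the blind forecast of 27.0 kcal/mol for the barrier in electronic energy above the reactant at its lowest located minimum at ωB97M-V/def2-TZVP//B3LYP-D3(BJ)/def2-SVP in the gas phase came out 7.4 kcal/mol too low.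

From which point is it counted? A second count gives the opening a 34.4 kcal/mol barrier in electronic energy above the minimum at the reactant end of the path at ωB97M-V/def2-TZVP//B3LYP-D3(BJ)/def2-SVP in the gas phase.

How much does the level matter? Keeping the structures of the saddle point and of the minima on both sides as B3LYP-D3(BJ)/def2-SVP gave them, the barrier in electronic energy above the reactant at its lowest located minimum in the gas phase is 30.1 kcal/mol at B3LYP-D3(BJ)/def2-SVP, 30.3 kcal/mol at B3LYP-D3(BJ)/6-31G(d), 34.3 kcal/mol at M06-2X/6-31G(d), 34.9 kcal/mol at ωB97X-D/6-311+G(d,p) and 34.4 kcal/mol at ωB97M-V/def2-TZVP. Set against the level that made the geometries, in electronic energy in the gas phase, the change from B3LYP-D3(BJ)/def2-SVP to B3LYP-D3(BJ)/6-31G(d)//B3LYP-D3(BJ)/def2-SVP moves the barrier, counted from the reactant at its lowest located minimum, by 0.2 kcal/mol, which counts as about the same. For the next level in that row, in electronic energy in the gas phase, the change from B3LYP-D3(BJ)/def2-SVP to M06-2X/6-31G(d)//B3LYP-D3(BJ)/def2-SVP raises the barrier, counted from the reactant at its lowest located minimum, by 4.2 kcal/mol. And for the one after it, in electronic energy in the gas phase, the change from B3LYP-D3(BJ)/def2-SVP to ωB97X-D/6-311+G(d,p)//B3LYP-D3(BJ)/def2-SVP raises the barrier, counted from the reactant at its lowest located minimum, by 4.8 kcal/mol.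

Where does the step lead? The path has a reaction energy in electronic energy between the minima at the two ends of the path at ωB97M-V/def2-TZVP//B3LYP-D3(BJ)/def2-SVP in the gas phase that comes to -1.9 kcal/mol. The same path has a reaction energy in electronic energy between the minima at the two ends of the path at B3LYP-D3(BJ)/def2-SVP in the gas phase that comes to -5.7 kcal/mol. The step also has a reaction energy in electronic energy between the separate, relaxed molecules of the two sides at ωB97M-V/def2-TZVP//B3LYP-D3(BJ)/def2-SVP in the gas phase that comes to -2.0 kcal/mol. The blind forecast of 3.0 kcal/mol for the reaction energy in electronic energy between the separate, relaxed molecules of the two sides at ωB97M-V/def2-TZVP//B3LYP-D3(BJ)/def2-SVP in the gas phase came out 5.0 kcal/mol too high.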